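In the reaction `C[C:9]1=[C:2](Cl)[CH2:8][S:4](=O)(=O)[CH2:1]1>>C[C:9]([C:2](Cl)=[CH2:8])=[CH2:1].O=[S:4]=O`, a methyl group on C9 and a chlorine atom on C2 stand next to the methylene carbons C1 and C8, and both of these methylene carbons are bonded to the sulfonyl sulfur S4. The step drawn here, read from left to right, is a cheletropic loss of sulfur dioxide from a 3-sulfolene to a diene. The reactant is a five-membered ring of four carbon atoms and one sulfur atom. Within it, a double bond joins C9 and C2, C1 and C8 each carry two hydrogens, and S4 carries two oxygen atoms by double bonds. The product side holds two separate molecules: the open-chain diene, whose carbon skeleton runs C8, C2, C9, C1, and sulfur dioxide, made up of S4 and its two oxygen atoms. C8-S4 and C1-S4 break. No new pair of atoms is bonded on the product side. C8-C2 rises to a double bond, C9-C1 rises to a double bond, and C2-C9 drops to a single bond. The two levels differ in how the energy is computed, not in the structures: the geometries are those of B3LYP-D3(BJ)/def2-SVP; by reaction energy is meant the difference between the separate, relaxed molecules of the two sides; the comparison is of electronic energies in the gas phase. For this step the calculation gives a reaction energy of 2.1 kcal/mol at B3LYP/def2-SVP and of 8.5 kcal/mol at B3LYP-D3(BJ)/def2-SVP; that is a shift of +6.4 kcal/mol. Over 493 counted steps of this class, the same change of level shifts the reaction energy by +7.6 kcal/mol in the median, by +6.3 kcal/mol to +10.1 kcal/mol in eight of ten; this step, one of those counted, lies inside that span. Given a further step of the class, add 7.6 kcal/mol to its reaction energy at B3LYP/def2-SVP to estimate the one at B3LYP-D3(BJ)/def2-SVP, allowing 2.5 kcal/mol (how far that span reaches from its median); the margin is on the shift between the two levels alone, not on how accurate either level is. For this step the rule yields 2.1 kcal/mol plus 7.6 kcal/mol, that is 9.7 kcal/mol; at B3LYP-D3(BJ)/def2-SVP the calculation gives 8.5 kcal/mol, 1.2 kcal/mol away, inside the margin. On the same geometries the more reliable ωB97M-V/def2-TZVP gives this step a reaction energy of +18.1 kcal/mol.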